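`COC(=O)[C:1](C#N)=[N+:4]=[N-:2].CS[CH:7]=[CH2:9]`

I start with the bonds. C1-C7 forms and N2-C9 forms. Those are the two new bonds, and both are made in the same step. The partners are `COC(=O)[C:1](C#N)=[N+:4]=[N-:2]` and `CS[CH:7]=[CH2:9]`. C1 carries the ester group and the cyano group. N4 links C1 to the terminal N2. On the alkene, C7 bears the methylthio group and C9 is the methylene end. C7-C9 drops to a single bond, and so does C1-N4. The product is `COC(=O)[C@@:1]1(C#N)[N:4]=[N:2][CH2:9][C@@H:7]1SC`. I count its ring as drawn: five members. At the saddle point the reacting atoms C1, N4, N2, C9 and C7 also make a ring of five atoms, and the ester carbonyl group is s-trans to the reacting C1-N4 bond.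

Now the questions. How high is the barrier? From which starting point do I count it? What does each level give on the same geometries? What does a continuum solvent do to it?

I need a convention before any number: energies are given in electronic energy at ωB97M-V/def2-TZVP//B3LYP-D3(BJ)/def2-SVP in the gas phase, unless something else is named, and a barrier is counted from the separated molecules. With that fixed, the calculation gives a barrier of 19.9 kcal/mol in electronic energy above the separated molecules at ωB97M-V/def2-TZVP//B3LYP-D3(BJ)/def2-SVP in the gas phase.

Next, the starting point. Two molecules meet before they react. From which other zero can I count? For that second zero I get a barrier of 26.3 kcal/mol in electronic energy above the complex of the two partners at ωB97M-V/def2-TZVP//B3LYP-D3(BJ)/def2-SVP in the gas phase. How far apart do the two zeros lie at the geometry's own level? In the computed energies, counted from the complex of the two partners the barrier in electronic energy at B3LYP-D3(BJ)/def2-SVP in the gas phase is 10.0 kcal/mol higher than counted from the separated molecules. One caution: in a basis of this size each partner borrows the other's basis functions once the two are close, which lowers the complex and the transition state by a few kcal/mol against the separated molecules (basis-set superposition).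

Next, the level. I keep the geometries and change only the method. Side by side, on the geometries optimised at B3LYP-D3(BJ)/def2-SVP, the saddle point's and those of the minima on both sides, the barrier in electronic energy above the separated molecules in the gas phase comes to 12.5 kcal/mol at B3LYP-D3(BJ)/def2-SVP, 20.6 kcal/mol at B3LYP/6-31G(d), 10.4 kcal/mol at B3LYP-D3(BJ)/6-31G(d), 16.2 kcal/mol at M06-2X/6-31G(d) and 19.9 kcal/mol at ωB97M-V/def2-TZVP. I take the shifts one at a time. First, going from B3LYP-D3(BJ)/def2-SVP to B3LYP/6-31G(d)//B3LYP-D3(BJ)/def2-SVP, in electronic energy in the gas phase, raises the barrier, counted from the separated molecules, by 8.1 kcal/mol. Then, going from B3LYP-D3(BJ)/def2-SVP to B3LYP-D3(BJ)/6-31G(d)//B3LYP-D3(BJ)/def2-SVP, in electronic energy in the gas phase, lowers the barrier, counted from the separated molecules, by 2.1 kcal/mol. And going from B3LYP-D3(BJ)/def2-SVP to M06-2X/6-31G(d)//B3LYP-D3(BJ)/def2-SVP, in electronic energy in the gas phase, raises the barrier, counted from the separated molecules, by 3.7 kcal/mol.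

The surroundings come at the end. I have two solvents, each in two models, and I take them in turn. To begin, going from the gas phase to a conductor-like polarizable continuum model of acetonitrile at B3LYP-D3(BJ)/def2-SVP, in electronic energy, raises the barrier, counted from the separated molecules, by 1.2 kcal/mol. Next, going from the gas phase to the SMD (solvation model based on density) continuum model of acetonitrile at B3LYP-D3(BJ)/def2-SVP, in electronic energy, moves the barrier, counted from the separated molecules, by 0.1 kcal/mol, which counts as about the same. Then the second solvent. Here going from the gas phase to a conductor-like polarizable continuum model of toluene at B3LYP-D3(BJ)/def2-SVP, in electronic energy, moves the barrier, counted from the separated molecules, by 0.7 kcal/mol, which counts as about the same. Finally, going from the gas phase to the SMD (solvation model based on density) continuum model of toluene at B3LYP-D3(BJ)/def2-SVP, in electronic energy, moves the barrier, counted from the separated molecules, by 0.1 kcal/mol, which counts as about the same.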